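`CC[CH:3]=[C:1]=O.FC(F)(F)c1cccc([CH:8]=[O:2])c1`

An ethyl group sits on C3, the terminal carbon of the ketene, and its neighbour C1 carries the ketene oxygen. C8 is the aldehyde carbon, bonded to O2 and to an aryl ring that has a trifluoromethyl group in the meta position. The reaction as drawn is `CC[CH:3]=[C:1]=O.FC(F)(F)c1cccc([CH:8]=[O:2])c1>>CC[C@H:3]1[C:1](=O)[O:2][C@@H:8]1c1cccc(C(F)(F)F)c1`.

Two bonds form, C3-C8 and C1-O2. C3-C1 drops to a single bond, and C8-O2 drops to a single bond. On the right, C1, O2, C8 and C3 stand in one ring, the ethyl group stays on C3, and the aryl ring stays on C8.

The step drawn here, read from left to right, is a [2+2] cycloaddition of a ketene with a carbonyl compound to a beta-lactone.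

What should happen from these structures alone? The forecaster reasoned that O2 would be the most nucleophilic site and that it would attack the electrophilic central carbon C1 first. It expected C1-O2 to build up while C3-C8 would lag behind. The forecaster reasoned that the trifluoromethyl group would lower the nucleophilicity of O2 and would make C8 more electrophilic, and it concluded that these effects would roughly balance. The forecaster argued that the barrier would gain from a very reactive ketene and suffer from the lack of any acid on the carbonyl, and it judged the height from those two points. It reasoned that an advanced C1-O2 and a scarcely begun C3-C8 would make a central transition state. The forecaster pictured a path that would run in two stages.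

Now the path itself, from the reactant end. For the energies that come, barriers are counted from the complex of the two partners; unless something else is named they are given in electronic energy, in the gas phase, at B3LYP-D3(BJ)/def2-SVP. For the bonds, charges are IAO charges and bond orders are Wiberg bond orders in the IAO basis.

The bonds to watch are C3-C8 and C1-O2. At 2% of the stretch of the path in which the bonds change the electronic energy at B3LYP-D3(BJ)/def2-SVP in the gas phase is 12.4 kcal/mol above the complex of the two partners, with C3-C8 at 2.80 Å (bond order 0.03), C1-O2 at 2.19 Å (0.10).

Where does the transition state lie? The transition state comes at 32% of the stretch of the path in which the bonds change. The blind forecast that the transition state would be central holds: judged by how far the bond changes have come, the transition state is central.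

How high does it stand? The calculation gives a 21.9 kcal/mol barrier in electronic energy above the complex of the two partners at B3LYP-D3(BJ)/def2-SVP in the gas phase. Beside it stands a 26.7 kcal/mol barrier in electronic energy above the complex of the two partners at ωB97M-V/def2-TZVP//B3LYP-D3(BJ)/def2-SVP in the gas phase. The blind forecast of 28.0 kcal/mol for the barrier in electronic energy above the complex of the two partners at B3LYP-D3(BJ)/def2-SVP in the gas phase came out 6.1 kcal/mol too high.

Do C1-O2 and C3-C8 change together or one after the other? The blind forecast that C1-O2 would change before C3-C8 along the path holds: along the path C3-C8 lags behind C1-O2. In numbers, C1-O2 is half changed at 30% of the stretch of the path in which the bonds change, and C3-C8 is half changed at 54% of that stretch.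

What shape does the whole path have? The blind forecast that the path would run in two stages does not hold: the path has a single stage.

The bond to look at next is C3-C8, with C1-O2 beside it. At 74% of the stretch of the path in which the bonds change the electronic energy at B3LYP-D3(BJ)/def2-SVP in the gas phase is 12.5 kcal/mol above the complex of the two partners, with C3-C8 at 2.04 Å (bond order 0.70), C1-O2 at 1.41 Å (0.92).

The point at 74% of that stretch is not the path's end: its energy stands 37.2 kcal/mol above the minimum at the product end of the path. The calculation arrives at a reaction energy in electronic energy between the minima at the two ends of the path at B3LYP-D3(BJ)/def2-SVP in the gas phase that comes to -24.7 kcal/mol.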